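What barrier does each level of theory give for the step `[O:9]=[CH2:2].NC[O:5][C:3](=O)O>>NC[O:5][CH2:2][O:9][C:3](=O)O`, and how far does the number differ from level to level?

In the drawn structures, C3 carries a doubly bonded oxygen and a hydroxyl group besides O5, and O5 links C3 to a methylene carbon that bears the amino group. C2 is the carbon of formaldehyde, with two hydrogens, and is doubly bonded to O9. Comparing the two sides of the reaction, C2-O5 forms, C3-O9 forms, C3-O5 breaks and C2-O9 drops to a single bond. The formaldehyde unit thus ends up between O5 and C3. At the saddle point, the reacting atoms form a ring of four atoms.

The saddle point and the minima on both sides were optimised at B3LYP-D3(BJ)/def2-SVP, and every other level is a single point on those geometries. How high is the barrier at the geometry's own level? What do the single points give? How large is each shift?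

For the energies, what follows is electronic energy at B3LYP-D3(BJ)/def2-SVP in the gas phase wherever nothing else is named, with each barrier counted from the separated molecules. The level of the optimisation gives a 42.5 kcal/mol barrier in electronic energy above the separated molecules at B3LYP-D3(BJ)/def2-SVP in the gas phase.

Now the single points, one functional after another. The basis set stays as it was for the opening single point, which gives a 47.3 kcal/mol barrier in electronic energy above the separated molecules at B3LYP/def2-SVP//B3LYP-D3(BJ)/def2-SVP in the gas phase. The two remaining levels share a basis set of their own. One of them yields a 46.2 kcal/mol barrier in electronic energy above the separated molecules at M06-2X/def2-TZVP//B3LYP-D3(BJ)/def2-SVP in the gas phase. The other comes out with a 45.6 kcal/mol barrier in electronic energy above the separated molecules at ωB97M-V/def2-TZVP//B3LYP-D3(BJ)/def2-SVP in the gas phase.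

The shifts against the geometry's own level take the same order. For the opening single point, in electronic energy in the gas phase, the change from B3LYP-D3(BJ)/def2-SVP to B3LYP/def2-SVP//B3LYP-D3(BJ)/def2-SVP raises the barrier, counted from the separated molecules, by 4.8 kcal/mol. Next in line, in electronic energy in the gas phase, the change from B3LYP-D3(BJ)/def2-SVP to M06-2X/def2-TZVP//B3LYP-D3(BJ)/def2-SVP raises the barrier, counted from the separated molecules, by 3.7 kcal/mol. For the remaining level, in electronic energy in the gas phase, the change from B3LYP-D3(BJ)/def2-SVP to ωB97M-V/def2-TZVP//B3LYP-D3(BJ)/def2-SVP raises the barrier, counted from the separated molecules, by 3.1 kcal/mol.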